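`C[C:2]#[N+:5][CH2-:4].COC[N:7]=[CH2:6]>>COC[N:7]1[CH2:4][N:5]=[C:2](C)[CH2:6]1`

`[CH:2]#[N+:5][CH2-:4].COC[N:7]=[CH2:6]>>COC[N:7]1[CH2:4][N:5]=[CH:2][CH2:6]1`

The pair shown is made of two reactions of a single class: each time, from left to right as drawn, a 1,3-dipolar cycloaddition of a nitrile ylide to an imine.

One change between the pair: the methyl member has a methyl group on C2, and the hydrogen member has a hydrogen atom there. Now the drawings, same for both. Left-hand side, two molecules: the nitrile ylide, with C2 triple-bonded to N5 and N5 carrying the negatively charged methylene carbon C4; and the imine, with its methylene end C6 double-bonded to N7 and a methoxymethyl group on N7. Right-hand side, one neutral molecule with a five-membered ring. New on the right: C2-C6 forms, C4-N7 forms. C6-N7 drops to a single bond. The triple bond at C2 is now a double bond to N5, and the formal charges on N5 and C4 are gone. Where the varied group sits: directly on C2, an atom whose bonds change, on both sides.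

Both reaction energies are defined alike: the difference between the separate, relaxed molecules of the two sides, with the left-hand side subtracted; the reaction energies compared are electronic ones, for the gas phase; reaction energies are ranked with their signs, the more negative being the lower, and not ranked at 1.0 kcal/mol or less apart; at neither level is a structure relaxed again: reactants and products stand as optimised at B3LYP-D3(BJ)/def2-SVP.

Taken at B3LYP-D3(BJ)/def2-SVP, the reaction energy is -67.0 kcal/mol in the methyl member's case and -65.2 kcal/mol in the hydrogen member's; the difference comes to 1.8 kcal/mol, and the lower value belongs to the methyl member.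

The methyl member has a reaction energy of -61.7 kcal/mol at B3LYP-D3(BJ)/def2-TZVP, the hydrogen member one of -60.0 kcal/mol: a difference of 1.7 kcal/mol, and the methyl member lies lower.

On paper, the hydrogen member's reaction forwards and the methyl member's backwards add up to an exchange, whose energy is the hydrogen member's reaction energy less the methyl member's.

The methyl member's reaction energy shifts by +5.3 kcal/mol between B3LYP-D3(BJ)/def2-SVP and B3LYP-D3(BJ)/def2-TZVP; the hydrogen member's shifts by +5.2 kcal/mol; the difference was +1.8 kcal/mol and becomes +1.7 kcal/mol: a change of 0.1 kcal/mol.

In this class, where 41 pairs of 41 reactions are counted, a reaction energy shifts by 5.9 kcal/mol in the median, a difference by 0.5 kcal/mol (sizes only); eight in ten differences change by 0.6 kcal/mol at most; of 35 pairs with a lower member at B3LYP-D3(BJ)/def2-SVP, that member is still the lower at B3LYP-D3(BJ)/def2-TZVP in 31, the other one in none, and the call is too close in 4; the pairs counted for the class include this pair.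

If a further pair from the class is to be judged, no correction is applied: the difference at B3LYP-D3(BJ)/def2-SVP is taken over at B3LYP-D3(BJ)/def2-TZVP, and eight times out of ten that misses by 0.6 kcal/mol or less; the lower member stays the lower in 31 of 35 pairs that can be ranked; for a single reaction energy the median shift is 5.9 kcal/mol: at least twice a difference's 0.5 kcal/mol; agreement between the two settings is counted; the accuracy of either level is a separate matter.

For this pair the rule is off by 0.1 kcal/mol, a miss within the 0.6 kcal/mol that covers eight pairs in ten; the ranking is the same both times: the methyl member lies lower at B3LYP-D3(BJ)/def2-SVP and at B3LYP-D3(BJ)/def2-TZVP.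

How often such an estimate holds was counted on some computed cases of the class; for further cases it may hold less often.

With the geometries unchanged, a better level, ωB97M-V/def2-TZVP, gives reaction energies of -72.3 kcal/mol for the methyl member and -70.0 kcal/mol for the hydrogen member.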